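In the reaction `COC(=O)[N:5]=[N+:4]=[N-:6].COC[CH:1]=[C:7](C)C>>COC[C@H:1]1[N:5](C(=O)OC)[N:4]=[N:6][C:7]1(C)C`, the azide nitrogen N5 carries an ester group, a methoxycarbonyl, and is bonded to N4, which is bonded in turn to the terminal N6. On the alkene, C1 bears one hydrogen and a methoxymethyl group, while C7 bears two methyl groups. As drawn, N5-C1 and N6-C7 are the new bonds, C1-C7 drops to a single bond, N5-N4 drops to a single bond, and the product contains a ring of five atoms: C1, N5, N4, N6 and C7.

The step drawn here, read from left to right, is a 1,3-dipolar cycloaddition of an azide to an alkene.

The forecaster reasoned that the ester group on N5 would help the azide relative to alkyl azides. The two methyl groups on C7 should also help. The azide would still have to bend substantially on the way to the new bonds. The forecaster judged that the new bond at C7 would push the barrier back up, since that carbon already carries two methyl groups. The forecaster expected a negative reaction energy, since two pi bonds would give way to two new sigma bonds. It reasoned that lost stabilisation in the azide and the tetrasubstituted carbon C7 would temper that gain.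

To put numbers on the step, the level is ωB97M-V/def2-TZVP//B3LYP-D3(BJ)/def2-SVP in the gas phase, the energies are given in electronic energy and a barrier is counted from the separated molecules, unless something else is named. For this saddle point the calculation arrives at a 19.2 kcal/mol barrier at ωB97M-V/def2-TZVP//B3LYP-D3(BJ)/def2-SVP in the gas phase, in electronic energy, above the separated molecules. The blind forecast of 23.0 kcal/mol for the barrier in electronic energy above the separated molecules at ωB97M-V/def2-TZVP//B3LYP-D3(BJ)/def2-SVP in the gas phase proved 3.8 kcal/mol too high.

The same saddle point carries other numbers in other kinds of energy. Zero-point energy is the vibrational energy that a molecule keeps even in its lowest quantum state. The corrected barrier is a 20.2 kcal/mol barrier at ωB97M-V/def2-TZVP//B3LYP-D3(BJ)/def2-SVP in the gas phase, in electronic energy with zero-point energy, above the separated molecules. Enthalpy brings a 19.6 kcal/mol barrier at ωB97M-V/def2-TZVP//B3LYP-D3(BJ)/def2-SVP in the gas phase, in enthalpy, above the separated molecules. The step to free energy yields a 34.4 kcal/mol barrier at ωB97M-V/def2-TZVP//B3LYP-D3(BJ)/def2-SVP in the gas phase, in free energy (harmonic, 1 atm), above the separated molecules. The low-mode treatment leaves a 34.7 kcal/mol barrier at ωB97M-V/def2-TZVP//B3LYP-D3(BJ)/def2-SVP in the gas phase, in free energy (low modes after Grimme, 1 atm), above the separated molecules. The standard state comes next, with a 32.5 kcal/mol barrier at ωB97M-V/def2-TZVP//B3LYP-D3(BJ)/def2-SVP in the gas phase, in free energy (harmonic, 1 M), above the separated molecules. Its counterpart is a 32.8 kcal/mol barrier at ωB97M-V/def2-TZVP//B3LYP-D3(BJ)/def2-SVP in the gas phase, in free energy (low modes after Grimme, 1 M), above the separated molecules.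

The structures stay fixed while the method varies. Across the methods, one set of structures, the saddle point and the minima on both sides as optimised at B3LYP-D3(BJ)/def2-SVP, gives a barrier in electronic energy above the separated molecules in the gas phase of 10.9 kcal/mol at B3LYP-D3(BJ)/def2-SVP, 15.4 kcal/mol at M06-2X/6-31G(d), 21.9 kcal/mol at M06-2X/def2-TZVP, 22.8 kcal/mol at ωB97X-D/def2-TZVP and 19.2 kcal/mol at ωB97M-V/def2-TZVP. Set against the starting value, going from B3LYP-D3(BJ)/def2-SVP to M06-2X/6-31G(d)//B3LYP-D3(BJ)/def2-SVP, in electronic energy in the gas phase, raises the barrier, counted from the separated molecules, by 4.5 kcal/mol. Likewise, going from B3LYP-D3(BJ)/def2-SVP to M06-2X/def2-TZVP//B3LYP-D3(BJ)/def2-SVP, in electronic energy in the gas phase, raises the barrier, counted from the separated molecules, by 11.0 kcal/mol. And going from B3LYP-D3(BJ)/def2-SVP to ωB97X-D/def2-TZVP//B3LYP-D3(BJ)/def2-SVP, in electronic energy in the gas phase, raises the barrier, counted from the separated molecules, by 11.9 kcal/mol.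

Beyond the saddle point lies the product. The path has a reaction energy of -29.9 kcal/mol at ωB97M-V/def2-TZVP//B3LYP-D3(BJ)/def2-SVP in the gas phase, in electronic energy, between the minima at the two ends of the path. Its geometry method gives a reaction energy of -24.6 kcal/mol at B3LYP-D3(BJ)/def2-SVP in the gas phase, in electronic energy, between the minima at the two ends of the path. The separate molecules give a reaction energy of -35.3 kcal/mol at ωB97M-V/def2-TZVP//B3LYP-D3(BJ)/def2-SVP in the gas phase, in electronic energy, between the separate, relaxed molecules of the two sides. The blind forecast of -25.0 kcal/mol for the reaction energy in electronic energy between the separate, relaxed molecules of the two sides at ωB97M-V/def2-TZVP//B3LYP-D3(BJ)/def2-SVP in the gas phase proved 10.3 kcal/mol too high.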